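In `C[N:8]1[C:4](=[O:10])[C:1](=[O:9])[C:5](Cl)=[C:7]1Oc1ccccc1` a methyl group stands on the ring nitrogen N8. The ring neighbours of N8 are the carbonyl carbon C4, which bears O10, and C7, which bears the phenoxy group. C5 stands next to C7 and carries the chlorine, and the other carbonyl carbon, C1, which bears O9, links C5 to C4. The ring holds five atoms. The whole step is drawn as `C[N:8]1[C:4](=[O:10])[C:1](=[O:9])[C:5](Cl)=[C:7]1Oc1ccccc1>>C/[N:8]=[C:7](\Oc1ccccc1)[C:5](Cl)=[C:1]=[O:9].[C-:4]#[O+:10]`. The step drawn here, read from left to right, is a loss of carbon monoxide from a pyrrole-2,3-dione to an imidoylketene.

What stands on the product side? There are two molecules. The imidoylketene `C/[N:8]=[C:7](\Oc1ccccc1)[C:5](Cl)=[C:1]=[O:9]` has no ring except that of its phenoxy group: N8 is double-bonded to C7, C7 is singly bonded to C5, C5 is double-bonded to C1, and C1 is double-bonded to O9. The other molecule, `[C-:4]#[O+:10]`, is carbon monoxide, made of C4 and O10 alone, and it is drawn with a triple bond, a formal minus charge on C4 and a formal plus charge on O10.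

Which bonds are gone, and which are new? Two bonds break, N8-C4 and C4-C1, and both belong to C4. No bond joins two atoms that stand apart in the reactant.

What happens to the bonds between atoms that stay joined? N8-C7 rises to a double bond. C5-C7 drops to a single bond. C1-C5 rises to a double bond. C4-O10, drawn double in the reactant, is drawn triple in carbon monoxide.

How many neighbours do the atoms that lose C4 have? N8 has three in the reactant and two in the imidoylketene, the methyl carbon and C7. C1 also has three in the reactant and two in the imidoylketene, C5 and O9.

Both levels are run on one set of geometries, from B3LYP-D3(BJ)/def2-SVP; each reaction energy is taken between the separate, relaxed molecules of the two sides; the comparison is of electronic energies in the gas phase. For this step the calculation gives a reaction energy of 42.0 kcal/mol at B3LYP-D3(BJ)/def2-SVP and of 32.5 kcal/mol at ωB97M-V/def2-TZVP: a shift of -9.5 kcal/mol. Among the 226 steps counted for this class, the median shift is -10.5 kcal/mol, with eight of ten between -11.2 kcal/mol and -9.6 kcal/mol; this step, one of those counted, lies over that span. As to a further step of the class, the class's rule gives that step's reaction energy at ωB97M-V/def2-TZVP as the one at B3LYP-D3(BJ)/def2-SVP less 10.5 kcal/mol, give or take 0.9 kcal/mol (how far that span reaches from its median); the margin tells how well the one level can stand in for the other in this class, not how accurate either is. Applied to this step, the rule turns 42.0 kcal/mol into 31.5 kcal/mol (less 10.5 kcal/mol); at ωB97M-V/def2-TZVP the calculation gives 32.5 kcal/mol, 1.0 kcal/mol away, outside the margin.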